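A diazo group and a carbonyl group sit side by side in the reactant, and from the carbonyl carbon a two-carbon chain runs to a pentafluorophenyl ring: `O=[C:9]([CH:2]=[N+:5]=[N-:4])[CH2:6]Cc1c(F)c(F)c(F)c(F)c1F>>[N:4]#[N:5].O=[C:9]=[CH:2][CH2:6]Cc1c(F)c(F)c(F)c(F)c1F`. The step drawn here, read from left to right, is a Wolff rearrangement. In the reactant, C9 is the carbonyl carbon: it bears the oxygen by a double bond and has two carbon neighbours, C2 and C6. C2 is the diazo carbon; it bears one hydrogen, a single bond to C9 and a double bond to N5. N5 is double-bonded to the terminal N4, and as drawn N5 carries a formal positive charge and N4 a formal negative charge. C6 is a methylene carbon, joined to C9 and to a second methylene carbon, and that second carbon is attached to the six-membered ring. Five fluorine atoms occupy the remaining ring positions, and neither the ring nor the second methylene carbon carries a bond that changes. Between the two sides of the reaction, one bond forms and two break. C6-C9 breaks and C6-C2 forms, which moves C6, with the chain it carries, from C9 onto the neighbouring C2. C2-N5 breaks, which detaches N5 and N4 from the carbon skeleton as dinitrogen, and N5-N4 rises to a triple bond. C9-C2 rises to a double bond. The organic product is a ketene: C9 now bears two double bonds, to oxygen and to C2, and C2 bears its hydrogen and C6. The geometries come from B3LYP-D3(BJ)/def2-SVP; the barriers, electronic energies in the gas phase, count from the reactant at its lowest located minimum. Between B3LYP-D3(BJ)/def2-SVP and B3LYP-D3(BJ)/def2-TZVP this step's barrier moves by -5.7 kcal/mol: from 44.7 kcal/mol to 39.0 kcal/mol. Its class, 101 steps computed alike, has a median of -5.7 kcal/mol for that change, with eight of ten from -6.2 kcal/mol to -4.9 kcal/mol: this step lies inside that span. Add the class's median to a barrier at B3LYP-D3(BJ)/def2-SVP: in eight of ten or more of these steps the sum lay within 0.8 kcal/mol of the barrier at B3LYP-D3(BJ)/def2-TZVP; on a next step of the class allow for as much. For this step the sum is 39.0 kcal/mol and the barrier at B3LYP-D3(BJ)/def2-TZVP 39.0 kcal/mol: 0.0 kcal/mol apart, within the allowance; with nothing added the two barriers lie 5.7 kcal/mol apart; this step is one of the 101 steps counted.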